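In `C[N-:6][N+:4]#[C:2]C(F)(F)F.C1C[C:1](=[O:3])CCO1>>C[N:6]1[N:4]=[C:2](C(F)(F)F)[O:3][C:1]12CCOCC2` you begin with the bonds that have to be made, C2-O3 and N6-C1. The step drawn here, read from left to right, is a 1,3-dipolar cycloaddition of a nitrile imine to a carbonyl group. And the bonds to be broken? The drawing has none that comes apart: O3-C1 drops to a single bond, and C2-N4, a triple bond on the left, is a double bond on the right.

What are the two molecules? On one side you have the nitrile imine `C[N-:6][N+:4]#[C:2]C(F)(F)F`. Its N6 carries a methyl group and the formal negative charge, N4 carries the formal positive charge, and C2 carries a trifluoromethyl group. On the other side you have the ketone `[O:3]=[C:1]1CCOCC1`, a six-membered ring with its ring oxygen set across from the carbonyl carbon C1, and with a methylene group on either side of C1.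

Which end of the nitrile imine meets which end of the carbonyl group? N6 bonds to the carbon C1, and C2 bonds to the oxygen O3. Now look at the product `C[N:6]1[N:4]=[C:2](C(F)(F)F)[O:3][C:1]12CCOCC2`. N6, N4, C2, O3 and C1 make up a five-membered ring. How many formal charges are left? None: the product is neutral as drawn. C1 is a spiro centre, shared by the new ring and the six-membered ring of the ketone, and joined to N6, O3 and the two methylene groups.

Each barrier stands above the separated molecules; a solvent model enters by single points alone, on the geometries optimised in the gas phase; barriers are told in electronic energy, at B3LYP-D3(BJ)/def2-SVP. In the gas phase this step's barrier is 5.1 kcal/mol; in a conductor-like polarizable continuum model of toluene it is 7.2 kcal/mol, a shift of +2.1 kcal/mol with the change of medium. In the class as counted, 54 steps, the shift of the barrier has +1.6 kcal/mol as its median and +1.0 kcal/mol to +2.1 kcal/mol as the span of eight in ten; this step, itself counted, lies at the upper edge of that span. With a further step of the class in view, the estimate of the barrier in the conductor-like model of toluene is the value in the gas phase plus 1.6 kcal/mol; the margin that goes with the estimate is 0.6 kcal/mol (so far does the span reach from its median); what the margin covers is the shift's spread among the counted steps, not a model's error. For the step at hand, 5.1 kcal/mol plus 1.6 kcal/mol gives 6.7 kcal/mol; the barrier computed in the conductor-like model of toluene is 7.2 kcal/mol; the two lie 0.5 kcal/mol apart, inside the margin; had nothing been added, 2.1 kcal/mol would lie between the two.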